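What sits on the reacting atoms? In the reactant `[H]/[N:4]=[C:5](\N)[CH:3](C)[CH2:2]O` the saturated carbon C3 carries a methyl group, the hydroxymethyl carbon C2 and the amidine carbon C5. C5 bears an amino group and is doubly bonded to N4, which has one hydrogen. C2 is a methylene carbon with a hydroxyl group on it.

Which bonds have to change? In the product `C/[CH:3]=[C:5](/N)[NH:4][CH2:2]O` the hydroxymethyl group stands on nitrogen. Between the two drawings C3-C2 breaks and C2-N4 forms. C5-N4 drops to a single bond, and C3-C5 rises to a double bond. The four reacting atoms C2, C3, C5 and N4 make up a ring of four at the saddle point.

What would one expect from the drawings alone? The forecaster pictured a shift in which C2 would bridge over C5, bound only weakly to the carbon on one side and to the nitrogen on the other. It reasoned that a thermal alkyl shift of this kind should be electronically disfavoured, so the transition state would look like a pair of fragments close to dissociation. The forecaster thought that the hydroxyl oxygen on C2 and the amino group on C5 might help somewhat, but that neither would remove the difficulty. It expected no thermodynamic pull from the product, so the barrier should be very high. The forecaster argued that the carbon-carbon bond would have to be close to severed before the nitrogen could capture C2, so the breaking bond should be further along than the forming one.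

How long are the two bonds at the saddle point? The calculation gives 2.29 Å for C2-N4 and 2.54 Å for C3-C2 at the transition state. On the forming bond: the forecast of 2.05 Å for C2-N4 was 0.24 Å too short. On the breaking bond: the forecast of 2.15 Å for C3-C2 was 0.39 Å too short.

How far has each bond changed there? A word on terms: by bond order is meant the Wiberg bond order in the IAO basis, by charge the IAO charge, at B3LYP-D3(BJ)/def2-SVP on the data set's geometries. The saddle point shows C3-C2 with a bond order of 0.33 at the transition state and C2-N4 with a bond order of 0.30. As shares of the whole change: C3-C2 has made 67% of its change in bond order, and C2-N4 has made 28% of its change in bond order. On the two bonds side by side: the blind forecast that C3-C2 would be further along than C2-N4 at the transition state holds: C3-C2 is further along than C2-N4 at the transition state.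

What of the two bonds that only change their order? The calculation gives C3-C5 with a bond order of 1.21 at the transition state and C5-N4 with a bond order of 1.53.

Where does the charge sit while C2 hangs between its two partners? The calculation finds C2 with a charge of 0.07 e, C3 with a charge of -0.38 e and N4 with a charge of -0.55 e.

Which side does the saddle point look like? On average, the two forming and breaking bonds have made 48% of their change in bond order on average, and the transition state is central. The unequal shares of the two bonds appear in a synchronicity of 0.59 at the transition state.

How high is the barrier? For the energies, what follows is electronic energy at B3LYP-D3/TZVP in the gas phase wherever nothing else is named, with each barrier counted from the reactant as the data set optimised it on its own. The energies are the RGD1 data set's own, at B3LYP-D3/TZVP; the set assigned the saddle point to this reaction with a trained classifier and reports no path followed from it at a DFT level; bond orders and charges are ours, at B3LYP-D3(BJ)/def2-SVP on the data set's geometries. The calculation gives a barrier of 88.9 kcal/mol in electronic energy at B3LYP-D3/TZVP in the gas phase (above the reactant as the data set optimised it on its own). On this height: the blind forecast of 62.0 kcal/mol for the barrier in electronic energy at B3LYP-D3/TZVP in the gas phase (above the reactant as the data set optimised it on its own) was 26.9 kcal/mol too low.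

How do the two sides compare? The calculation gives a reaction energy in electronic energy at B3LYP-D3/TZVP in the gas phase (between the molecules of the two sides, each as the data set optimised it on its own) that comes to 14.1 kcal/mol. For the way back it gives a reverse barrier in electronic energy at B3LYP-D3/TZVP in the gas phase (above the product as the data set optimised it on its own) that comes to 74.8 kcal/mol.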